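`Br/[CH:1]=[CH:11]/[CH:6]=[CH2:5].O=C1C=C(F)C(=O)[CH:2]=[CH:7]1`
`Br/[CH:1]=[CH:11]/[CH:6]=[CH2:5].O=C1C=CC(=O)[CH:8]=[C:10]1F`

Start with the bonds. The diene `Br/[CH:1]=[CH:11]/[CH:6]=[CH2:5]` has two ends, C5 and C1, and C1 carries the bromine. Each end must find one carbon of a ring double bond in `O=C1C=CC(=O)C(F)=C1`. In every case C5-C6 drops to a single bond, C11-C1 drops to a single bond, the reacting ring double bond drops to a single bond, and C6-C11 rises to a double bond. The reacting atoms form a ring of six atoms at the transition state on all eight paths.

Now the fork. The quinone offers two double bonds. One is C2 and C7, both bearing hydrogen. The other is C8 and C10, and C10 bears fluorine. I write the first one out: `Br/[CH:1]=[CH:11]/[CH:6]=[CH2:5].O=C1C=C(F)C(=O)[CH:2]=[CH:7]1>>O=C1C=C(F)C(=O)[C@H:2]2[CH2:5][CH:6]=[CH:11][C@@H:1](Br)[C@@H:7]12`. Here C5-C2 forms and C1-C7 forms. That is path 3, endo. Path 4 makes the same two bonds, exo. Turn the diene round: C5-C7 forms and C1-C2 forms. That gives path 1, endo, and path 2, exo.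

On the fluorinated side I write `Br/[CH:1]=[CH:11]/[CH:6]=[CH2:5].O=C1C=CC(=O)[CH:8]=[C:10]1F>>O=C1C=CC(=O)[C@H:8]2[C@H:1](Br)[CH:11]=[CH:6][CH2:5][C@@:10]12F`. C5-C10 forms and C1-C8 forms. That is path 6, exo, and path 5, endo. Turned round, C5-C8 forms and C1-C10 forms. That gives path 7, endo, and path 8, exo. Bromine and fluorine then stand on neighbouring carbons of the product.

Eight paths, then. What is open? How high is each barrier? How far have the new bonds come at each saddle point? Does one new bond run ahead of its partner?

Position on the path comes before energy. A word on definitions: the charges are IAO charges and the bond orders are of Wiberg's kind, in the IAO basis, at B3LYP-D3(BJ)/def2-SVP. On position, the transition state is early in all eight paths. For path 3, on average the two forming bonds stand at 35% of their change in bond order at the transition state of path 3. For path 1, on average the two forming bonds stand at 36% of their change in bond order at the transition state of path 1.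

Next, the balance between the two new bonds. Path 3 shows a synchronicity of 0.87 at the transition state of path 3. Path 1 shows a synchronicity of 0.75 at the transition state of path 1, and C5-C7 is further along than C1-C2 at the transition state of path 1. Path 7 shows a synchronicity of 0.61 at the transition state of path 7, and at the transition state of path 7, C5-C8 is further along than C1-C10.

What does fluorine do to the charge of the carbon it sits on? On path 7 I find 0.24 e on C10 at the transition state of path 7. On path 3 the quinone carbons carry -0.17 e on C2 at the transition state of path 3 and -0.18 e on C7.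

Now the energies. The convention: barriers are counted from the separated molecules; unless something else is named they are given in electronic energy, in the gas phase, at ωB97M-V/def2-TZVP//B3LYP-D3(BJ)/def2-SVP. I go through the paths one at a time. Path 3 has a barrier on path 3 of 14.3 kcal/mol in electronic energy above the separated molecules at ωB97M-V/def2-TZVP//B3LYP-D3(BJ)/def2-SVP in the gas phase. Path 6 comes to a barrier on path 6 of 19.1 kcal/mol in electronic energy above the separated molecules at ωB97M-V/def2-TZVP//B3LYP-D3(BJ)/def2-SVP in the gas phase. Path 7 has a barrier on path 7 of 16.1 kcal/mol in electronic energy above the separated molecules at ωB97M-V/def2-TZVP//B3LYP-D3(BJ)/def2-SVP in the gas phase. Path 2 shows a barrier on path 2 of 17.3 kcal/mol in electronic energy above the separated molecules at ωB97M-V/def2-TZVP//B3LYP-D3(BJ)/def2-SVP in the gas phase. Path 8 has a barrier on path 8 of 18.7 kcal/mol in electronic energy above the separated molecules at ωB97M-V/def2-TZVP//B3LYP-D3(BJ)/def2-SVP in the gas phase. Path 4 comes to a barrier on path 4 of 17.6 kcal/mol in electronic energy above the separated molecules at ωB97M-V/def2-TZVP//B3LYP-D3(BJ)/def2-SVP in the gas phase. Path 5 shows a barrier on path 5 of 16.7 kcal/mol in electronic energy above the separated molecules at ωB97M-V/def2-TZVP//B3LYP-D3(BJ)/def2-SVP in the gas phase. Path 1 has a barrier on path 1 of 13.7 kcal/mol in electronic energy above the separated molecules at ωB97M-V/def2-TZVP//B3LYP-D3(BJ)/def2-SVP in the gas phase.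

How wide is the spread? The eight values span a range of 5.4 kcal/mol between the lowest and the highest value of the barrier in electronic energy above the separated molecules at ωB97M-V/def2-TZVP//B3LYP-D3(BJ)/def2-SVP in the gas phase in the series. At one end, the highest barriers in electronic energy above the separated molecules at ωB97M-V/def2-TZVP//B3LYP-D3(BJ)/def2-SVP in the gas phase in the series are about the same: 19.1 kcal/mol on path 6 and 18.7 kcal/mol on path 8.

Endo against exo with the diene turned round: the barrier in electronic energy above the separated molecules at ωB97M-V/def2-TZVP//B3LYP-D3(BJ)/def2-SVP in the gas phase on path 3, 14.3 kcal/mol, is lower than that on path 2, 17.3 kcal/mol. For the fluorinated side, the barrier in electronic energy above the separated molecules at ωB97M-V/def2-TZVP//B3LYP-D3(BJ)/def2-SVP in the gas phase on path 5, 16.7 kcal/mol, is lower than that on path 8, 18.7 kcal/mol. The two endo paths on that side: the barrier in electronic energy above the separated molecules at ωB97M-V/def2-TZVP//B3LYP-D3(BJ)/def2-SVP in the gas phase on path 5, 16.7 kcal/mol, and that on path 7, 16.1 kcal/mol, are about the same.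

Now the verdict. The barrier in electronic energy above the separated molecules at ωB97M-V/def2-TZVP//B3LYP-D3(BJ)/def2-SVP in the gas phase of path 3 and that of path 1 lie 0.6 kcal/mol apart, which counts as about the same. In the calculation, path 1 and path 3 lie too close to name a winner.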